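A forecaster was shown the structures, the bonds that change, the level, the medium and what was asked. No number of the calculation reached it. It could not know how far either bond would stretch at the saddle point, how the energy would be shared between the molecules, or how high the climb would be.

The reaction as drawn is `CCOc1ccc[n:4]c1.C/C=C/[CH2:9][Cl:6]>>C/C=C/[CH2:9][n+:4]1cccc(OCC)c1.[Cl-:6]`. As drawn, from left to right, this step is a Menshutkin-type alkylation of an azine at nitrogen by an alkyl halide. Partner A is `CCOc1ccc[n:4]c1`, which bears N4, and partner B is `C/C=C/[CH2:9][Cl:6]`, which bears Cl6 and C9. N4 sits in a six-membered ring, and an ethoxy group stands on the ring carbon meta to it. C9 is the methylene carbon next to the double bond of partner B, and it carries Cl6. Two bonds change: N4-C9 forms and C9-Cl6 breaks. On the product side N4 carries a formal positive charge and Cl6 stands alone as chloride.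

What would this suggest to somebody holding only these drawings? The forecaster pictured two neutral molecules becoming an ion pair. The forecaster reasoned that the ethoxy group could not feed electron density straight to N4. The forecaster judged N4 about as nucleophilic as the nitrogen of the parent ring. The neighbouring double bond should stabilise a partly cationic C9 at the transition state. That same double bond should let the carbon-chlorine bond stretch appreciably before the nitrogen is bound. The methyl end of the alkene should leave the path to C9 open.

The forecaster guessed a distance for each of the two bonds at the transition state. Each bond would have moved by a similar amount, and the transition state should then be central. The forecaster assumed that the medium would stabilise the charges as they develop. The forecaster inferred a figure for the barrier from all of these points.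

What kind of path does the calculation trace? The path runs in one stage. Its saddle point has an angle N4-C9-Cl6 of 162° at the transition state.

Start with the bond that forms. The path ends with an N4-C9 distance of 1.50 Å at the product end of the path, and the optimised transition state has an N4-C9 distance of 2.40 Å at the transition state. The forecast of 2.10 Å for N4-C9 was 0.30 Å too short.

Now the bond that breaks. The path sets out from a C9-Cl6 distance of 1.86 Å at the reactant end of the path and reaches a C9-Cl6 distance of 2.41 Å at the transition state. The forecast of 2.40 Å for C9-Cl6 was 0.01 Å too short, which counts as a hit.

How far has each bond come at that saddle point? The bond orders are of Wiberg's kind, in the IAO basis and the charges are IAO charges, at B3LYP-D3(BJ)/ma-def2-SVP (with p functions on hydrogen). The structure carries an N4-C9 bond order of 0.19 at the transition state and a C9-Cl6 bond order of 0.40. N4-C9 stands at 20% of its change in bond order, and C9-Cl6 stands at 57% of its change in bond order. C9-Cl6 is further along than N4-C9 at the transition state. The forecaster guessed that each bond would have moved by a similar amount, but their progress is more uneven than that. The two forming and breaking bonds have made 39% of their change in bond order on average at the transition state, and the structure has a synchronicity of 0.53 at the transition state. The blind forecast that the transition state would be central does not hold: the transition state is early.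

What do the frontier orbitals of the two molecules look like? Partner A has the HOMO of partner A at -6.6 eV at B3LYP-D3(BJ)/ma-def2-SVP (with p functions on hydrogen) and the LUMO of partner A at -1.2 eV at B3LYP-D3(BJ)/ma-def2-SVP (with p functions on hydrogen). Partner B has the HOMO of partner B at -7.2 eV at B3LYP-D3(BJ)/ma-def2-SVP (with p functions on hydrogen) and the LUMO of partner B at -0.8 eV at B3LYP-D3(BJ)/ma-def2-SVP (with p functions on hydrogen). Across the pair the calculation has a gap of 5.8 eV from the HOMO of partner A to the LUMO of partner B at B3LYP-D3(BJ)/ma-def2-SVP (with p functions on hydrogen) and a gap of 6.0 eV from the HOMO of partner B to the LUMO of partner A at B3LYP-D3(BJ)/ma-def2-SVP (with p functions on hydrogen).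

How much charge has crossed between them at the saddle point? Partner A has given up 0.17 e of charge at the transition state, and partner B has taken up 0.17 e of charge at the transition state.

Last comes the energy. Unless something else is named, an energy here is an electronic energy at ωB97M-V/def2-TZVP on geometries from B3LYP-D3(BJ)/ma-def2-SVP (with p functions on hydrogen) in a conductor-like polarizable continuum model of acetonitrile, and a barrier is counted from the complex of the two partners; the geometries were optimised in that medium too. What does each partner pay to take up its shape in the transition state? The electronic distortion energy of partner B at B3LYP-D3(BJ)/ma-def2-SVP (with p functions on hydrogen) in a conductor-like polarizable continuum model of acetonitrile, 12.0 kcal/mol, is larger than that of partner A, 1.5 kcal/mol. Between the two distorted molecules the calculation has an electronic interaction energy of -7.1 kcal/mol between the two distorted partners at the transition state at B3LYP-D3(BJ)/ma-def2-SVP (with p functions on hydrogen) in a conductor-like polarizable continuum model of acetonitrile. The 1.5 kcal/mol of electronic energy to distort partner A, the 12.0 kcal/mol of electronic energy to distort partner B and the electronic interaction energy of -7.1 kcal/mol between them add up to the barrier of 6.4 kcal/mol in electronic energy above the separated molecules at B3LYP-D3(BJ)/ma-def2-SVP (with p functions on hydrogen) in a conductor-like polarizable continuum model of acetonitrile.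

Over the whole step there is a reaction energy of -15.0 kcal/mol in electronic energy between the minima at the two ends of the path at ωB97M-V/def2-TZVP//B3LYP-D3(BJ)/ma-def2-SVP (with p functions on hydrogen) in a conductor-like polarizable continuum model of acetonitrile. For the climb itself the calculation finds a barrier in electronic energy above the complex of the two partners at ωB97M-V/def2-TZVP//B3LYP-D3(BJ)/ma-def2-SVP (with p functions on hydrogen) in a conductor-like polarizable continuum model of acetonitrile that comes to 18.4 kcal/mol. The blind forecast of 22.0 kcal/mol for the barrier in electronic energy above the complex of the two partners at ωB97M-V/def2-TZVP//B3LYP-D3(BJ)/ma-def2-SVP (with p functions on hydrogen) in a conductor-like polarizable continuum model of acetonitrile was 3.6 kcal/mol too high.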